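For the reaction `COC(=O)[CH:4]=[N+:5]=[N-:2].C/[CH:6]=[CH:8]/C=O>>COC(=O)[C@@H:4]1[N:5]=[N:2][C@@H:8](C=O)[C@@H:6]1C`, how far along its path does the saddle point lie, and where does that place this step among the steps of its class?

Two bonds have to be made, C4-C6 and N2-C8, and none has to be broken outright: C4-N5 drops to a single bond, and C6-C8 drops to a single bond. As drawn, from left to right, this step is a 1,3-dipolar cycloaddition of a diazo compound to an alkene.

The diazo compound is `COC(=O)[CH:4]=[N+:5]=[N-:2]`, methyl diazoacetate. Its carbon C4 carries one hydrogen and the methyl ester group, whose carbonyl carbon is bonded directly to C4. N5 is the central nitrogen and bears the formal positive charge; N2 is the terminal nitrogen and bears the formal negative charge.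

The alkene is `C/[CH:6]=[CH:8]/C=O`, the trans isomer of crotonaldehyde. C6 carries one hydrogen and a methyl group. C8 carries one hydrogen and the formyl group, whose carbon-oxygen double bond stands one atom away from C8.

The labels fix which end meets which. The carbon of the diazo compound, C4, bonds to the methyl-bearing alkene carbon C6, and the terminal nitrogen N2 bonds to the formyl-bearing alkene carbon C8. At the saddle point the reacting atoms C4, N5, N2, C8 and C6 form a ring.

The product is `COC(=O)[C@@H:4]1[N:5]=[N:2][C@@H:8](C=O)[C@@H:6]1C`. Going round its ring from C4, the atoms run N5, N2, C8, C6 and back to C4. N5 and N2 stay bonded to one another, and the product draws them as a double bond between two ring nitrogens, neither with a formal charge. The ester group stays on C4, the formyl group on C8 and the methyl group on C6, each of these three ring carbons keeps one hydrogen, and each is drawn as a stereocentre. The ester-bearing and methyl-bearing carbons end up as ring neighbours, and the formyl-bearing carbon ends up bonded to nitrogen.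

Counted from the complex of the two partners, the energies are electronic, at B3LYP-D3(BJ)/def2-SVP in the gas phase; how far a bond has come is measured by the share made of its change in Wiberg bond order from end to end of the path. This step's barrier is 18.7 kcal/mol and its reaction energy -13.0 kcal/mol. The saddle point has C4-C6 at 2.08 Å (bond order 0.45) and N2-C8 at 2.36 Å (bond order 0.26). At the saddle point the two forming bonds have come 37% of their way on the mean; its class, 657 steps computed alike, has a median of 34%, with eight of ten from 27% to 39%: this step lies inside that span. Of these steps the half with a reaction energy of -23.3 kcal/mol or under has its saddle points at a median of 32%, the other half at 37%: in this class the bonds have come less far at the saddle points of the more downhill steps; this step is of the less downhill half. Its class beside two others computed alike, in the order of their median reaction energies; each gives that median and the median of how far the bonds have come at the saddle points: 45 steps of the kind an addition of a singlet carbene to an alkyne (a cyclopropene forms): -66.8 kcal/mol, 26%; this step's own class, 657 steps: -23.3 kcal/mol, 34%; 632 steps of the kind an electrocyclic ring opening of a cyclobutenone to a vinylketene: -1.5 kcal/mol, 59%. Within 7 points of the median of this step's class: there lie eight of ten or more of its steps, and so much a next step of the class has to allow for; less far the more downhill that next step is. For steps of this kind the more reliable ωB97M-V/def2-TZVP puts the reaction energy about 8 kcal/mol lower than B3LYP-D3(BJ)/def2-SVP does, which would make it about -21 kcal/mol for this step. At ωB97M-V/def2-TZVP the median reaction energy for this step's class would be about -31 kcal/mol in place of -23.3 kcal/mol.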